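Exam question: describe, from the reactant end to the product end, how the bonds change in the step `O=C1CC[N+:2](=[CH2:3])[N-:5]1.CC(C)C[C:8]#[CH:4]>>CC(C)C[C:8]1=[CH:4][CH2:3][N:2]2CCC(=O)[N:5]21`, and say where its transition state lies.

Answer. The partner `[CH2:3]=[N+:2]1CCC(=O)[N-:5]1` is a five-membered ring that holds a carbonyl group and two methylene groups beside its two nitrogen atoms. In it, N2 carries the positive charge and a double bond to the methylene end C3, and N5 carries the negative charge and is bonded to the carbonyl carbon. The partner `[CH:4]#[C:8]CC(C)C` is a terminal alkyne: C4 bears one hydrogen, and C8 bears the isobutyl group. In the product `CC(C)C[C:8]1=[CH:4][CH2:3][N:2]2CCC(=O)[N:5]12`, two five-membered rings share one bond. Two bonds form: C3-C4 joins the methylene end to the alkyne carbon with the hydrogen, and N5-C8 joins the negative nitrogen to the alkyne carbon with the isobutyl group. C3-N2 drops to a single bond. C4-C8 is drawn triple on the left and double on the right. The step drawn here, read from left to right, is a 1,3-dipolar cycloaddition of an azomethine imine to an alkyne.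

To follow the path along its length, note that unless something else is named, barriers are counted from the complex of the two partners and given in electronic energy, in the gas phase, at B3LYP-D3(BJ)/def2-SVP. Likewise, the bond orders are of Wiberg's kind, in the IAO basis. The pairs to watch are C3 with C4 and N5 with C8. 1% into the stretch of the path in which the bonds change, the electronic energy at B3LYP-D3(BJ)/def2-SVP in the gas phase stands at 6.0 kcal/mol above the complex of the two partners; C3-C4 is 2.62 Å long (bond order 0.07), N5-C8 is 2.71 Å long (0.05).

How high is the barrier of this step? The climb comes out as a barrier that comes to 12.6 kcal/mol above the complex of the two partners, in electronic energy at B3LYP-D3(BJ)/def2-SVP in the gas phase. Beside it stands a barrier that comes to 16.2 kcal/mol above the complex of the two partners, in electronic energy at ωB97M-V/def2-TZVP//B3LYP-D3(BJ)/def2-SVP in the gas phase.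

Where does the transition state lie on the way? The transition state comes at 31% of the stretch of the path in which the bonds change.

How far have the bond changes come there? Judged by how far the bond changes have come at the transition state, 27% on average (under 40% early, over 60% late), the transition state is early; the per cent of the stretch says where it lies on the way, which is another measure.

Which of the two new bonds, C3-C4 or N5-C8, has come further at that point? At the transition state, C3-C4 is further along than N5-C8.

Do C3-C4 and N5-C8 change together or one after the other? Along the path C3-C4 changes before N5-C8. Each of the two new bonds has its own mark on the stretch: C3-C4 has made half of its change by 38% of the stretch of the path in which the bonds change, and N5-C8 has made half of its change by 64% of that stretch. The path has a single stage.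

The pairs C3 with C4 and N5 with C8 are worth reading once more. 98% into the stretch of the path in which the bonds change, the electronic energy at B3LYP-D3(BJ)/def2-SVP in the gas phase stands at 38.5 kcal/mol below the complex of the two partners; C3-C4 is 1.53 Å long (bond order 1.00), N5-C8 is 1.52 Å long (0.97). At 98% of that stretch the path is not yet at its end: the energy there lies 13.3 kcal/mol above the minimum at the product end of the path. The step shows a -51.8 kcal/mol reaction energy between the minima at the two ends of the path, in electronic energy at B3LYP-D3(BJ)/def2-SVP in the gas phase.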